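Start with the bonds that have to be made and broken, and keep the drawing in front of you: `CC(C)O/[CH:6]=[CH:8]/[C:9](C)=[N+:5]=[N-:4]>>CC(C)O[C@H:6]1[CH:8]=[C:9](C)[N:5]=[N:4]1`. One new bond forms, C6-N4, and it closes the chain on itself. Nothing breaks outright as drawn. What else changes? C6-C8 drops to a single bond. C8-C9 rises to a double bond. C9-N5 drops to a single bond. The end nitrogen N4 is now tied to C6, the carbon that carries the isopropoxy group, and the methyl group stays on C9. Count round the ring in the product and you meet five atoms.

As drawn, from left to right, this step is a 1,5-electrocyclisation of a vinyldiazo compound to a 3H-pyrazole.

What do you want to know about it? How high is the barrier? When you quote that barrier, which number do you mean, given that one saddle point can carry several? And where does the step lead? Fix the convention before any energy appears: the level is ωB97M-V/def2-TZVP//B3LYP-D3(BJ)/def2-SVP in the gas phase, the energies are given in electronic energy and a barrier is counted from the reactant at its lowest located minimum, unless something else is named.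

How high, then? The calculation gives a barrier of 22.6 kcal/mol at ωB97M-V/def2-TZVP//B3LYP-D3(BJ)/def2-SVP in the gas phase, in electronic energy, above the reactant at its lowest located minimum. Now walk through the kinds of energy one at a time, with the same saddle point and the same reactant. What about zero-point energy? With it you have a barrier of 21.4 kcal/mol at ωB97M-V/def2-TZVP//B3LYP-D3(BJ)/def2-SVP in the gas phase, in electronic energy with zero-point energy, above the reactant at its lowest located minimum. Take enthalpy next, and the saddle point stands at a barrier of 20.9 kcal/mol at ωB97M-V/def2-TZVP//B3LYP-D3(BJ)/def2-SVP in the gas phase, in enthalpy, above the reactant at its lowest located minimum. Move on to free energy, and you arrive at a barrier of 22.0 kcal/mol at ωB97M-V/def2-TZVP//B3LYP-D3(BJ)/def2-SVP in the gas phase, in free energy (harmonic, 1 atm), above the reactant at its lowest located minimum. Does the treatment of the low modes matter? Change it and you find a barrier of 22.0 kcal/mol at ωB97M-V/def2-TZVP//B3LYP-D3(BJ)/def2-SVP in the gas phase, in free energy (low modes after Grimme, 1 atm), above the reactant at its lowest located minimum.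

One choice remains, the standard state. The standard state of a free energy for dissolved species is a fixed reference concentration, and every species in the free energy is counted at that concentration. Adopt that reference and the calculation arrives at a barrier of 22.0 kcal/mol at ωB97M-V/def2-TZVP//B3LYP-D3(BJ)/def2-SVP in the gas phase, in free energy (harmonic, 1 M), above the reactant at its lowest located minimum. With both choices made, the saddle point stands at a barrier of 22.0 kcal/mol at ωB97M-V/def2-TZVP//B3LYP-D3(BJ)/def2-SVP in the gas phase, in free energy (low modes after Grimme, 1 M), above the reactant at its lowest located minimum.

Where does the step lead? The step has a reaction energy of -13.8 kcal/mol at ωB97M-V/def2-TZVP//B3LYP-D3(BJ)/def2-SVP in the gas phase, in electronic energy, between the minima at the two ends of the path. The same step shows a reaction energy of -4.9 kcal/mol at B3LYP-D3(BJ)/def2-SVP in the gas phase, in electronic energy, between the minima at the two ends of the path.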